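`CC(C)O[C:4]1=[CH:5][CH2:6][CH2:2]1`

C6-C2 breaks, C6-C5 rises to a double bond, C4-C2 rises to a double bond and C5-C4 drops to a single bond. Those are the changes in the step where the four-membered ring of `CC(C)O[C:4]1=[CH:5][CH2:6][CH2:2]1` opens to `CC(C)O[C:4]([CH:5]=[CH2:6])=[CH2:2]`. The same changes are asked of `N#Cc1cccc([C:4]2=[CH:5][CH2:6][CH2:2]2)c1`, which opens to `N#Cc1cccc([C:4]([CH:5]=[CH2:6])=[CH2:2])c1`.

The two reactants differ in one group, and that group stands on C4. One member carries an isopropoxy group there, joined through oxygen; the other carries a 3-cyanophenyl group, joined through a ring carbon. C4 is itself a reacting atom, and it is bonded to C2, one end of the bond that breaks. The group therefore sits on a reacting atom and next to the breaking bond.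

What has to be known? Does this one group alter the barrier at all, and in which direction? Does the breaking bond reach the same stage in both transition states? What happens at C2, the atom beside the group? And where does each reaction end?

The barrier needs a convention before it can be compared: energies are given in electronic energy at ωB97M-V/def2-TZVP//B3LYP-D3(BJ)/def2-SVP in the gas phase, unless something else is named, and a barrier is counted from the reactant at its lowest located minimum. In the calculation, going from the 3-cyanophenyl member to the isopropoxy member raises the barrier in electronic energy above the reactant at its lowest located minimum at ωB97M-V/def2-TZVP//B3LYP-D3(BJ)/def2-SVP in the gas phase by 3.1 kcal/mol, from 37.1 kcal/mol to 40.2 kcal/mol.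

A barrier alone leaves the transition states unseen, and those come next. Two terms need fixing before we look at them: the bond orders are of Wiberg's kind, in the IAO basis and the charges are IAO charges, at B3LYP-D3(BJ)/def2-SVP. The sceptic's next question concerns C6-C2, the one bond that breaks, and C6, the atom it leaves behind. The two members are about the same in the share of its change in bond order that C6-C2 has made and the charge on C6, all at the transition state. How are the two transition states placed along the path? The transition state is central in both members.

Now C2, the atom bonded to the carbon that carries the group. The optimised structures give a plain contrast here: the charge on C2 at the transition state of the isopropoxy member, -0.34 e, is more negative than that at the transition state of the 3-cyanophenyl member, -0.26 e.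

Where does each reaction end? On the two sides of the step, the calculation has it that the reaction energy in electronic energy between the separate, relaxed molecules of the two sides at ωB97M-V/def2-TZVP//B3LYP-D3(BJ)/def2-SVP in the gas phase for the 3-cyanophenyl member, -4.8 kcal/mol, is higher than that for the isopropoxy member, -6.1 kcal/mol.

Does the order of the two barriers hang on the method? A second reading comes from the calculation: the barrier in electronic energy above the reactant at its lowest located minimum at B3LYP-D3(BJ)/def2-SVP in the gas phase for the 3-cyanophenyl member, 35.4 kcal/mol, is lower than that for the isopropoxy member, 37.8 kcal/mol.

And the charge on C2 at the transition state: does it go along with the barrier in this pair?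

In this pair the lower barrier in electronic energy above the reactant at its lowest located minimum at ωB97M-V/def2-TZVP//B3LYP-D3(BJ)/def2-SVP in the gas phase goes with the less negative charge on C2 at the transition state.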